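The forecaster could see the two structures, the bonds that change, the level and the medium; it could see no number from the calculation, whether energy, length or bond order.

What is the step? It is drawn as `C[Si](C)(C)[CH:3]=[N+:4]=[N-:6].N#CC[C:2]#[CH:8]>>C[Si](C)(C)[C@@H:3]1[N:4]=[N:6][CH:8]=[C:2]1CC#N`.

As drawn, from left to right, this step is a 1,3-dipolar cycloaddition of a diazo compound to an alkyne.

Who brings what? In short, partner A is `C[Si](C)(C)[CH:3]=[N+:4]=[N-:6]`, which bears C3, N4 and N6, and partner B is `[CH:8]#[C:2]CC#N`, which bears C2 and C8.

What can be read off the drawing? C3 carries the trimethylsilyl group and one hydrogen, and it is joined to the chain of N4 and N6. C8 is the terminal alkyne carbon with its hydrogen, and C2 carries the cyanomethyl group. Two bonds form, C3-C2 and N6-C8, and they close a ring of five atoms: C3, N4, N6, C8 and C2. C3-N4 drops to a single bond. C2-C8 is drawn as a triple bond in partner B and as a double bond in the product.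

How high should the step be? The forecaster judged the cyanomethyl group to be only weakly withdrawing through its methylene spacer. It reasoned that partner B would therefore behave much like an unactivated terminal alkyne. It argued that an alkyne would be a poorer partner than an alkene because its pi system should be less polarizable. It expected a barrier somewhat above that of an activated alkene.

How long should the new bonds be at the transition state? The forecaster reasoned that C3 would be the more nucleophilic end of the diazo group. It mistakenly thought silicon would stabilize positive character developing on the attacked framework; an alkyne attacked by a nucleophile gains negative character instead. It concluded that C3-C2 would be more advanced than N6-C8. It expected N6-C8 to be the longer of the two.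

What should the transition state look like? The forecaster expected both forming bonds to stay distant from their final values and the alkyne to be only modestly bent. It concluded that the transition state would be central.

Now to the energy of the step. Energies are given in electronic energy at B3LYP-D3(BJ)/def2-TZVP//B3LYP-D3(BJ)/def2-SVP in the gas phase and a barrier is counted from the complex of the two partners, unless something else is named. Split into its parts, the 18.3 kcal/mol of electronic energy to distort partner A, the 12.7 kcal/mol of electronic energy to distort partner B and the electronic interaction energy of -20.1 kcal/mol between them add up to the barrier of 10.9 kcal/mol in electronic energy above the separated molecules at B3LYP-D3(BJ)/def2-SVP in the gas phase. For the barrier itself, the calculation arrives at a barrier that comes to 19.3 kcal/mol in electronic energy above the complex of the two partners at B3LYP-D3(BJ)/def2-TZVP//B3LYP-D3(BJ)/def2-SVP in the gas phase. The blind forecast of 20.0 kcal/mol for the barrier in electronic energy above the complex of the two partners at B3LYP-D3(BJ)/def2-TZVP//B3LYP-D3(BJ)/def2-SVP in the gas phase lies 0.7 kcal/mol over the calculated value and counts as a hit.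

How far does the path run beyond the saddle point? Next comes a -46.9 kcal/mol reaction energy in electronic energy between the minima at the two ends of the path at B3LYP-D3(BJ)/def2-TZVP//B3LYP-D3(BJ)/def2-SVP in the gas phase.

In how many stages do the bonds change? Along the path the bonds change in one stage.

Where do the new bonds stand at the saddle point? The optimised structure has a C3-C2 distance of 2.26 Å at the transition state. The forecast of 2.25 Å for C3-C2 is 0.01 Å shorter than the calculated value and counts as a hit.

The other new bond comes out with an N6-C8 distance of 2.24 Å. The forecast of 2.45 Å for N6-C8 is 0.21 Å longer than the calculated value.

What do these bonds reach in the ring? The ring then has a C3-C2 distance of 1.47 Å at the product end of the path and an N6-C8 distance of 1.40 Å.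

Which pair of frontier orbitals lies closer? Here, the gap from the HOMO of partner A to the LUMO of partner B at B3LYP-D3(BJ)/def2-SVP, 6.0 eV, is smaller than the gap from the HOMO of partner B to the LUMO of partner A at B3LYP-D3(BJ)/def2-SVP, 7.0 eV.

Does charge move between the two molecules? The bond orders are of Wiberg's kind, in the IAO basis and the charges are IAO charges, at B3LYP-D3(BJ)/def2-SVP. In the computed structure, partner A has given up 0.14 e of charge at the transition state, and partner B has taken up 0.14 e of charge at the transition state.

How far have the bonds come? The two forming bonds stand with a bond order of 0.32 for C3-C2 at the transition state and a bond order of 0.29 for N6-C8. The bonds of the old skeleton stand with a bond order of 1.34 for C3-N4, a bond order of 2.54 for C2-C8 and a bond order of 2.26 for N4-N6. Measured along the whole path, C3-C2 has made 29% of its change in bond order, and N6-C8 has made 24% of its change in bond order. On average the two forming bonds stand at 26% of their change in bond order. The blind forecast that the transition state would be central does not hold: the transition state is early. On the same geometries the more reliable ωB97M-V/def2-TZVP gives this step a barrier of 20.4 kcal/mol above the complex of the two partners and a reaction energy of -54.3 kcal/mol.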